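I begin with the drawing: `CC(C)[S@:4](=O)[O:1][CH2:9][CH:6]=[CH2:3]>>CC(C)[S@@:4](=O)([CH2:3][CH:6]=[CH2:9])=[O:1]`. I read the left side. S4 carries an isopropyl group, a doubly bonded oxygen and O1. O1 carries the chain through C9, a methylene group. C9 is joined to C6, and C6 is double-bonded to C3, the methylene end of the chain.

Now I read the right side. S4 still carries the isopropyl group and both oxygens, and it also carries C3. C9 is now the methylene end. So the chain has left oxygen and reached sulfur through its other end. I write down the changes. C3-S4 forms. C9-O1 breaks. C3-C6 drops to a single bond. C6-C9 rises to a double bond. O1-S4 gains double-bond character. At the transition state the reacting atoms form a ring of five atoms.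

As drawn, from left to right, this step is a [2,3] rearrangement of an allyl sulfinate to an allyl sulfone.

I have three questions. How high is the saddle point? From where do I count it? How does the count change with the level?

I fix the terms of the count. The level is ωB97M-V/def2-TZVP//B3LYP-D3(BJ)/def2-SVP in the gas phase, the energies are given in electronic energy and a barrier is counted from the reactant at its lowest located minimum, unless something else is named.

The calculation gives the step a barrier of 35.5 kcal/mol at ωB97M-V/def2-TZVP//B3LYP-D3(BJ)/def2-SVP in the gas phase, in electronic energy, above the reactant at its lowest located minimum.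

Now the starting point. The path has a minimum at its reactant end, and that is a starting point of its own. From that point, I read a barrier of 35.5 kcal/mol at ωB97M-V/def2-TZVP//B3LYP-D3(BJ)/def2-SVP in the gas phase, in electronic energy, above the minimum at the reactant end of the path.

Next I keep the structures and change the level. One set of structures, the saddle point and the minima on both sides as optimised at B3LYP-D3(BJ)/def2-SVP, gives a barrier in electronic energy above the reactant at its lowest located minimum in the gas phase of 34.9 kcal/mol at B3LYP-D3(BJ)/def2-SVP, 41.2 kcal/mol at M06-2X/6-31G(d), 29.6 kcal/mol at PBE0-D3(BJ)/def2-TZVP, 41.1 kcal/mol at ωB97X-D/def2-SVP and 35.5 kcal/mol at ωB97M-V/def2-TZVP.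

I take the shifts one at a time, each against the level that made the geometries. Going from B3LYP-D3(BJ)/def2-SVP to M06-2X/6-31G(d)//B3LYP-D3(BJ)/def2-SVP, in electronic energy in the gas phase, raises the barrier, counted from the reactant at its lowest located minimum, by 6.3 kcal/mol. Next, going from B3LYP-D3(BJ)/def2-SVP to ωB97X-D/def2-SVP//B3LYP-D3(BJ)/def2-SVP, in electronic energy in the gas phase, raises the barrier, counted from the reactant at its lowest located minimum, by 6.2 kcal/mol. Then, going from B3LYP-D3(BJ)/def2-SVP to PBE0-D3(BJ)/def2-TZVP//B3LYP-D3(BJ)/def2-SVP, in electronic energy in the gas phase, lowers the barrier, counted from the reactant at its lowest located minimum, by 5.3 kcal/mol.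

Where does the step lead? The path shows a 3.1 kcal/mol reaction energy at B3LYP-D3(BJ)/def2-SVP in the gas phase, in electronic energy, between the minima at the two ends of the path. The path shows a -11.5 kcal/mol reaction energy at ωB97M-V/def2-TZVP//B3LYP-D3(BJ)/def2-SVP in the gas phase, in electronic energy, between the minima at the two ends of the path.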